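Four bonds are in play in `COC(=O)c1cc[c:4](=[O:5])[nH:8]n1.[OH2:1]>>COC(=O)c1cc[c:4]([OH:5])[n:8]n1.[OH2:1]`. H8-N8 breaks and O1-H1 breaks, while H8-O1 forms and O5-H1 forms. C4-O5 drops to a single bond. Reading the structures, the six-membered ring carries the ester group, which stays as drawn, and the action sits at C4, O5 and N8. C4 bears O5, and N8 is its neighbour in the ring. The water molecule gives H1 to O5 and takes H8 from N8. It ends the step as water again, carrying H8 in place of H1.

As drawn, from left to right, this step is a tautomerisation by a 1,3-proton shift over one relay molecule.

A chemist wants to know how hard this step is, and the word barrier covers several numbers. How high is the saddle point? Counted from what? And does the figure move when the same geometries are scored by other methods?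

One convention comes first, for every energy that now appears. Unless something else is named, an energy here is an electronic energy at ωB97M-V/def2-TZVP on geometries from B3LYP-D3(BJ)/ma-def2-SVP (with p functions on hydrogen) in a conductor-like polarizable continuum model of water and a barrier is counted from the separated molecules; the geometries were optimised in that medium too. For the two molecules starting apart, the calculation finds a 13.3 kcal/mol barrier above the separated molecules, in electronic energy at ωB97M-V/def2-TZVP//B3LYP-D3(BJ)/ma-def2-SVP (with p functions on hydrogen) in a conductor-like polarizable continuum model of water. The same saddle point also has an 18.4 kcal/mol barrier above the complex of the two partners, in electronic energy at ωB97M-V/def2-TZVP//B3LYP-D3(BJ)/ma-def2-SVP (with p functions on hydrogen) in a conductor-like polarizable continuum model of water.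

How far apart do the two zeros lie at the level used for the geometries? Counted from the complex of the two partners the barrier in electronic energy at B3LYP-D3(BJ)/ma-def2-SVP (with p functions on hydrogen) in a conductor-like polarizable continuum model of water is 5.2 kcal/mol higher than counted from the separated molecules. One caution: in a basis of this size each partner borrows the other's basis functions once the two are close, which lowers the complex and the transition state by a few kcal/mol against the separated molecules (basis-set superposition).

Now go back to the separated molecules as the zero and change only the method that scores the energies. On the geometries optimised at B3LYP-D3(BJ)/ma-def2-SVP (with p functions on hydrogen), the saddle point's and those of the minima on both sides, the barrier in electronic energy above the separated molecules in a conductor-like polarizable continuum model of water comes to 12.2 kcal/mol at B3LYP-D3(BJ)/ma-def2-SVP (with p functions on hydrogen), 11.7 kcal/mol at M06-2X/def2-TZVP, 10.5 kcal/mol at PBE0-D3(BJ)/def2-TZVP and 13.3 kcal/mol at ωB97M-V/def2-TZVP.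

Where does the step lead? The step has a reaction energy that comes to 6.0 kcal/mol between the minima at the two ends of the path, in electronic energy at ωB97M-V/def2-TZVP//B3LYP-D3(BJ)/ma-def2-SVP (with p functions on hydrogen) in a conductor-like polarizable continuum model of water. It also has a reaction energy that comes to 8.1 kcal/mol between the minima at the two ends of the path, in electronic energy at B3LYP-D3(BJ)/ma-def2-SVP (with p functions on hydrogen) in a conductor-like polarizable continuum model of water.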